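Two molecules of the same ketene react with each other here: how do I read the reaction from its structures, and what does its barrier come to?

Begin with the groups on the reacting atoms. Each molecule carries a methyl group and a hydrogen on one carbon of its carbon-carbon double bond, and an oxygen on the other carbon, and the drawing labels these carbons: `C[CH:1]=[C:8]=O.C[CH:4]=[C:5]=O>>C[C@@H:1]1[C:8](=O)[C@H:4](C)[C:5]1=O`. The step drawn here, read from left to right, is a [2+2] cycloaddition of two ketenes to a cyclobutane-1,3-dione.

On the left stand two identical molecules, told apart by their labels alone. In the one, C1 bears the methyl group and a hydrogen and is double-bonded to C8. C8 has no hydrogen and no carbon group beyond C1; its other double bond is to oxygen. The second molecule repeats this pattern with C4 and C5: C4 bears the methyl group and a hydrogen, and C5 bears the oxygen. Four carbon atoms react, two from each molecule, and the carbon-carbon double bonds between them are C1-C8 and C4-C5.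

Now pair the atoms. The methyl-bearing carbon of each molecule is joined to the oxygen-bearing carbon of the other. C1-C5 forms, and C8-C4 forms: these are two new carbon-carbon bonds, and each links one molecule to the other. C1-C8 drops to a single bond, and C4-C5 drops to a single bond. Both oxygen atoms keep their double bonds to carbon as drawn, nothing leaves, and the product holds every atom of both molecules.

What is new on the right is a ring of four carbon atoms, joined in the sequence C1, C8, C4, C5. C1 and C4 now each bear a methyl group, a hydrogen and two ring carbons, while C8 and C5 are ring ketone carbons that stand opposite each other.

B3LYP-D3(BJ)/def2-SVP for energies, geometries and harmonic frequencies alike, ideal gases at 298.15 K and 1 atm each; in this class two molecules meet at the saddle point, and barriers count from the separated molecules. The Gibbs free energy of activation is the electronic barrier plus the changes in zero-point energy and thermal enthalpy, plus the entropy term, which is minus the temperature times the change in entropy. This reaction's barrier: 11.3 kcal/mol in electronic energy, 25.0 kcal/mol in free energy; the correction is +13.7 kcal/mol. Two molecules become one unit at the saddle point, so free motion turns into vibration: the entropy term alone comes to +13.0 kcal/mol. 99 reactions of the class are counted: their median correction is +13.8 kcal/mol, and four of five run from +12.9 kcal/mol to +14.7 kcal/mol; here it lies inside that range. A margin of 0.9 kcal/mol around the electronic barrier plus 13.8 kcal/mol took in at least four in five of these reactions: keep it for a further reaction. Here: 25.1 kcal/mol by the sum, 25.0 kcal/mol by the calculation: 0.1 kcal/mol apart, inside the margin.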